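`C1CCC([C:2](=[CH2:6])/[CH:7]=[CH:3]\[CH3:9])C1`

Notes to self on this hydrogen shift. Bonds that change at the migrating hydrogen: H9-C9 breaks and H9-C6 forms. Those are the only bonds to the migrating hydrogen. The carbon chain between the two ends is C9, C3, C7, C2, C6, and its double bonds have to move along as H9 crosses. Reading the drawn structures: C9-C3 rises to a double bond, C3-C7 drops to a single bond, C7-C2 rises to a double bond, C2-C6 drops to a single bond.

The reactant is `C1CCC([C:2](=[CH2:6])/[CH:7]=[CH:3]\[CH3:9])C1`, with C9 as the methyl end and C6 as the methylene end. The product is `C1CCC(/[C:2]([CH3:6])=[CH:7]/[CH:3]=[CH2:9])C1`, where the roles are swapped: C6 is now the methyl group and C9 the terminal methylene. The cyclopentyl ring sits on C2 on both sides and none of its bonds change.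

Bookkeeping on the method: the saddle point and the minima on both sides were optimised at B3LYP-D3(BJ)/def2-SVP, and every other level named below is a single point on those structures.

Questions for later use. How high is the climb for moving H9 across? What does each of the other levels say for the same saddle point? What is the energy balance between the two dienes?

Convention before any number: energies are given in electronic energy at B3LYP-D3(BJ)/def2-SVP in the gas phase, unless something else is named, and a barrier is counted from the reactant at its lowest located minimum.

For the climb, keeping the structures of the saddle point and of the minima on both sides as B3LYP-D3(BJ)/def2-SVP gave them, the barrier in electronic energy above the reactant at its lowest located minimum in the gas phase is 33.4 kcal/mol at B3LYP-D3(BJ)/def2-SVP, 35.0 kcal/mol at B3LYP-D3(BJ)/6-31G(d) and 37.3 kcal/mol at ωB97X-D/def2-TZVP.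

Now the balance of the two sides, level by level. The geometry's own level has a reaction energy of -3.0 kcal/mol in electronic energy between the separate, relaxed molecules of the two sides at B3LYP-D3(BJ)/def2-SVP in the gas phase. Next in the list comes a reaction energy of -2.5 kcal/mol in electronic energy between the separate, relaxed molecules of the two sides at B3LYP-D3(BJ)/6-31G(d)//B3LYP-D3(BJ)/def2-SVP in the gas phase. The third entry is a reaction energy of -2.2 kcal/mol in electronic energy between the separate, relaxed molecules of the two sides at ωB97X-D/def2-TZVP//B3LYP-D3(BJ)/def2-SVP in the gas phase.

Finally the shifts of the barrier, same order of levels. On the side of the basis set, going from B3LYP-D3(BJ)/def2-SVP to B3LYP-D3(BJ)/6-31G(d)//B3LYP-D3(BJ)/def2-SVP, in electronic energy in the gas phase, raises the barrier, counted from the reactant at its lowest located minimum, by 1.5 kcal/mol. For the remaining level, going from B3LYP-D3(BJ)/def2-SVP to ωB97X-D/def2-TZVP//B3LYP-D3(BJ)/def2-SVP, in electronic energy in the gas phase, raises the barrier, counted from the reactant at its lowest located minimum, by 3.9 kcal/mol.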